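Exam question: in the step `C[CH:3]=[N+:5]=[N-:8].FC(F)[C:2]#[CH:7]>>C[C@@H:3]1[N:5]=[N:8][CH:7]=[C:2]1C(F)F`, which bonds are made and lost, what stands on the reacting atoms, and what does the calculation give for this step and for a further one of its class?

The step drawn here, read from left to right, is a 1,3-dipolar cycloaddition of a diazo compound to an alkyne.

Two bonds have to be made, C3-C2 and N8-C7, and no bond is broken outright; C3-N5 drops to a single bond, and C2-C7 drops from a triple to a double bond. Two molecules stand on the left. Diazoethane has its carbon C3 doubly bonded to N5, which bears the formal positive charge, while the end nitrogen N8 bears the formal negative charge. C3 carries a methyl group and a hydrogen. In the alkyne, C2 carries a difluoromethyl group and C7 a hydrogen. One neutral molecule stands on the right: a five-membered ring running C3, N5, N8, C7, C2, with C3 drawn as a stereocentre.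

Reaction energies are differences between the separate, relaxed molecules of the two sides; the geometries come from B3LYP-D3(BJ)/def2-SVP and stay the same at both levels; the energies are electronic, in the gas phase. This step's reaction energy is -60.9 kcal/mol at B3LYP-D3(BJ)/def2-SVP and -62.8 kcal/mol at ωB97M-V/def2-TZVP, a shift of -1.9 kcal/mol. Among the 479 steps counted for this class, the median shift is -2.4 kcal/mol, with eight of ten between -4.2 kcal/mol and -0.6 kcal/mol; among those counted, this step lies inside that span. Given a further step of the class, its reaction energy at B3LYP-D3(BJ)/def2-SVP less 2.4 kcal/mol stands for the one at ωB97M-V/def2-TZVP, usually to within 1.8 kcal/mol, that span's farthest reach from its median; such a margin covers the move from one level to the other and says nothing of the error left at the second. For this step the rule yields -60.9 kcal/mol less 2.4 kcal/mol, that is -63.3 kcal/mol; at ωB97M-V/def2-TZVP the calculation gives -62.8 kcal/mol; 0.5 kcal/mol apart, inside the margin.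

How often such an estimate holds was counted on some computed cases of the class; for further cases it may hold less often.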